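`C[N+:9](C)([C@@H:2](c1ccncc1)[CH:3]=[CH2:1])[O-:6]`

How high is the barrier of the step below, and what does the word barrier mean for it? The nitrogen N9 carries two methyl groups and the oxygen O6, with a formal positive charge on N9 and a formal negative charge on O6. N9 is also bonded to C2, which bears a pyridyl ring and C3. C3 is doubly bonded to the methylene end C1. The step is `C[N+:9](C)([C@@H:2](c1ccncc1)[CH:3]=[CH2:1])[O-:6]>>C[N:9](C)[O:6][CH2:1]/[CH:3]=[CH:2]\c1ccncc1`.

The step drawn here, read from left to right, is a [2,3]-Meisenheimer rearrangement of an allylic amine oxide.

Read from these structures, C1-O6 forms and C2-N9 breaks, while C1-C3 drops to a single bond and C3-C2 rises to a double bond.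

From the structures one would expect the making and the breaking of bonds to be coupled through the allyl system. The forecaster reasoned that the oxygen would be eager to bond to carbon. It thought the pyridyl ring should delocalise any density or radical character that would develop at C2. The forecaster judged that the cis alkene should raise the transition state slightly. For the energy of the whole step, the forecaster reasoned that a strong carbon-oxygen bond would replace a weak carbon-nitrogen bond. It reasoned that the formal charges should vanish and that the product should gain a conjugated chromophore. These gains should be offset only in part by the cis geometry and the loss of the terminal alkene.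

What follows is electronic energy at ωB97M-V/def2-TZVP on geometries from B3LYP-D3(BJ)/def2-SVP in the gas phase, with each barrier counted from the reactant at its lowest located minimum, wherever nothing else is named. The calculation finds a barrier of 21.9 kcal/mol at ωB97M-V/def2-TZVP//B3LYP-D3(BJ)/def2-SVP in the gas phase, in electronic energy, above the reactant at its lowest located minimum. The blind forecast of 21.0 kcal/mol for the barrier in electronic energy above the reactant at its lowest located minimum at ωB97M-V/def2-TZVP//B3LYP-D3(BJ)/def2-SVP in the gas phase came out 0.9 kcal/mol too low, which counts as a hit.

The kind of energy comes next. With zero-point energy the saddle point stands at a barrier of 21.1 kcal/mol at ωB97M-V/def2-TZVP//B3LYP-D3(BJ)/def2-SVP in the gas phase, in electronic energy with zero-point energy, above the reactant at its lowest located minimum. Going from electronic energy to electronic energy with zero-point energy at B3LYP-D3(BJ)/def2-SVP in the gas phase moves the barrier, counted from the reactant at its lowest located minimum, by 0.8 kcal/mol: the two values count as about the same. The enthalpy gives a barrier of 20.9 kcal/mol at ωB97M-V/def2-TZVP//B3LYP-D3(BJ)/def2-SVP in the gas phase, in enthalpy, above the reactant at its lowest located minimum. The free energy gives a barrier of 21.7 kcal/mol at ωB97M-V/def2-TZVP//B3LYP-D3(BJ)/def2-SVP in the gas phase, in free energy (harmonic, 1 atm), above the reactant at its lowest located minimum. Going from electronic energy to free energy (harmonic, 1 atm) at B3LYP-D3(BJ)/def2-SVP in the gas phase moves the barrier, counted from the reactant at its lowest located minimum, by 0.2 kcal/mol: the two values count as about the same.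

The treatment of low modes after Grimme gives each vibration an entropy between that of a harmonic oscillator and that of a free rotor, closer to the rotor the softer the vibration, while zero-point energy and enthalpy stay harmonic. This treatment yields a barrier of 21.5 kcal/mol at ωB97M-V/def2-TZVP//B3LYP-D3(BJ)/def2-SVP in the gas phase, in free energy (low modes after Grimme, 1 atm), above the reactant at its lowest located minimum. Going from electronic energy to free energy (low modes after Grimme, 1 atm) at B3LYP-D3(BJ)/def2-SVP in the gas phase moves the barrier, counted from the reactant at its lowest located minimum, by 0.4 kcal/mol: the two values count as about the same.

The standard state is the remaining choice. The harmonic treatment then shows a barrier of 21.7 kcal/mol at ωB97M-V/def2-TZVP//B3LYP-D3(BJ)/def2-SVP in the gas phase, in free energy (harmonic, 1 M), above the reactant at its lowest located minimum. The treatment after Grimme shows a barrier of 21.5 kcal/mol at ωB97M-V/def2-TZVP//B3LYP-D3(BJ)/def2-SVP in the gas phase, in free energy (low modes after Grimme, 1 M), above the reactant at its lowest located minimum.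

The path also has a starting point of its own, and from it the saddle point stands at a barrier of 19.0 kcal/mol at ωB97M-V/def2-TZVP//B3LYP-D3(BJ)/def2-SVP in the gas phase, in electronic energy, above the minimum at the reactant end of the path.

What remains is where the step leads. The calculation reports a reaction energy of -20.6 kcal/mol at B3LYP-D3(BJ)/def2-SVP in the gas phase, in electronic energy, between the minima at the two ends of the path. It also reports a reaction energy of -16.7 kcal/mol at ωB97M-V/def2-TZVP//B3LYP-D3(BJ)/def2-SVP in the gas phase, in electronic energy, between the minima at the two ends of the path. The step ends with a reaction energy of -13.7 kcal/mol at ωB97M-V/def2-TZVP//B3LYP-D3(BJ)/def2-SVP in the gas phase, in electronic energy, between the reactant and the product, each at its lowest located minimum. The blind forecast of -28.0 kcal/mol for the reaction energy in electronic energy between the reactant and the product, each at its lowest located minimum at ωB97M-V/def2-TZVP//B3LYP-D3(BJ)/def2-SVP in the gas phase came out 14.3 kcal/mol too low.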